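Take the structures at their word and nothing more. In `[CH2:2]=[NH+:6][CH-:8]C(=C)C`, C8 carries a formal negative charge, one hydrogen and a carbon that bears a methyl group and a methylene end. C8 is bonded to N6, which carries a formal positive charge and one hydrogen, and N6 is joined by a double bond to the methylene carbon C2. The other molecule, `[CH3:9]O`, is methanol: C9 bears the hydroxyl group and three hydrogens, and H9 is one of them.

The reaction as drawn is `C=C(C)[CH-:8][NH+:6]=[CH2:2].O[CH3:9]>>C=C(C)[CH2:8][NH:6][CH2:2][CH2:9]O`. Read the two sides against each other. Two bonds form, C8-H9 and C9-C2, and C9-H9 breaks. C2-N6 drops to a single bond. The hydroxyl group stays on C9, and the carbon with the methyl group and the methylene end stays on C8. In the calculation, the reacting atoms form a ring of five atoms at the transition state.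

The terms need pinning down. Barriers are counted from the complex of the two partners; unless something else is named they are given in electronic energy, in the gas phase, at B3LYP-D3(BJ)/def2-SVP. The bond orders are of Wiberg's kind, in the IAO basis and the charges are IAO charges.

The atoms to watch are H9, C8, C9 and C2. How far is H9 from C8, and how far is C9 from C2? 1% into the stretch of the path in which the bonds change, the electronic energy at B3LYP-D3(BJ)/def2-SVP in the gas phase stands at 20.4 kcal/mol above the complex of the two partners; C8-H9 is 1.91 Å long (bond order 0.06), C9-C2 is 2.85 Å long (0.03), C9-H9 is 1.09 Å long (0.90).

Where does the transition state lie? The transition state lies at 32% of the stretch of the path in which the bonds change. Is that place close to either end of the changes? Judged by how far the bond changes have come, the transition state is central. How high does it stand? The calculation finds a barrier of 43.6 kcal/mol in electronic energy above the complex of the two partners at B3LYP-D3(BJ)/def2-SVP in the gas phase. Beside it stands a barrier of 41.7 kcal/mol in electronic energy above the complex of the two partners at ωB97M-V/def2-TZVP//B3LYP-D3(BJ)/def2-SVP in the gas phase.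

Do the bonds change together or one after the other? C8-H9 is half changed at 30% of the stretch of the path in which the bonds change, C9-H9 is half changed at 31% of that stretch, and C9-C2 is half changed at 39% of that stretch. Which new bond has come further at the transition state, C8-H9 or C9-C2? At the transition state, C9-C2 is less advanced than C8-H9. And does C9-H9 outrun C9-C2 there? At the transition state, C9-H9 is further along than C9-C2. Does the path stop anywhere on the way? The path runs in one stage.

What has become of C9-C2 and of H9 further along? 98% into the stretch of the path in which the bonds change, the electronic energy at B3LYP-D3(BJ)/def2-SVP in the gas phase stands at 5.0 kcal/mol below the complex of the two partners; C8-H9 is 1.10 Å long (bond order 0.93), C9-C2 is 1.95 Å long (0.84), C9-H9 is 2.31 Å long (0.01). Finished there? At 98% of that stretch the path is not yet at its end: the energy there lies 34.9 kcal/mol above the minimum at the product end of the path. For the whole step the calculation has a reaction energy in electronic energy between the minima at the two ends of the path at B3LYP-D3(BJ)/def2-SVP in the gas phase that comes to -39.9 kcal/mol. On the same geometries the more reliable ωB97M-V/def2-TZVP gives this step a reaction energy of -49.2 kcal/mol.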